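`c1cc([C:9](c2ccncc2)=[O+:7][O-:8])ccn1.[OH2:2]>>c1cc([C:9](c2ccncc2)([O:7][OH:8])[OH:2])ccn1`

`c1cc([C:9](c2ccncc2)=[O+:7][O-:8])ccn1.C[OH:2]>>C[O:2][C:9](c1ccncc1)(c1ccncc1)[O:7][OH:8]`

The pair shown is made of two reactions of a single class: each time, from left to right as drawn, an addition of the O-H bond of a single water or alcohol molecule across a carbonyl oxide, computed in the gas phase.

The single change between the two structures lies on O2: in the hydrogen member O2 bears a second hydrogen atom besides H2, and in the methyl member it bears a methyl group in that place. On the left-hand side of each reaction stand two separate molecules. One is the carbonyl oxide, in which C9 carries two pyridine rings and a double bond to O7, with a positive formal charge drawn on O7 and a negative one on the terminal O8. The other is water in the hydrogen member and methanol in the methyl member. On the right-hand side stands one neutral molecule, with a hydroxy group on C9 in the hydrogen member and a methoxy group on C9 in the methyl member, and with a hydroperoxy group, made up of O7, O8 and H2, on that carbon as well. In both members the right-hand side has two bonds that the left-hand side has not, C9-O2 and O8-H2, and O2-H2 is gone; C9-O7 drops to a single bond, and the two formal charges are no longer drawn. The methyl group stands directly on an atom whose bonds change: on the left-hand side it is bonded to O2, which carries H2, and on the right-hand side to O2, which is bonded to C9.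

The same structures, those optimised at B3LYP-D3(BJ)/def2-SVP, are used at both levels; lower means more negative or less positive, and a lower member is named only where the two differ by more than 1.0 kcal/mol; the four reaction energies are electronic energies, computed for the gas phase; a reaction energy is, for both members, the difference between the separate, relaxed molecules of the two sides, left-hand side subtracted from right-hand side.

At B3LYP-D3(BJ)/def2-SVP the reaction energy of the hydrogen member is -43.4 kcal/mol and that of the methyl member -43.9 kcal/mol, 0.5 kcal/mol from each other: no lower member is named.

The reaction energies at ωB97M-V/def2-TZVP are -46.2 kcal/mol (the hydrogen member) and -48.3 kcal/mol (the methyl member); the two differ by 2.1 kcal/mol, with the methyl member the lower.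

On paper, the methyl member's reaction forwards and the hydrogen member's backwards add up to an exchange, whose energy is the methyl member's reaction energy less the hydrogen member's.

Putting ωB97M-V/def2-TZVP in place of B3LYP-D3(BJ)/def2-SVP shifts the hydrogen member's reaction energy by -2.8 kcal/mol and the methyl member's by -4.4 kcal/mol; with its sign, the difference is -0.5 kcal/mol before and -2.1 kcal/mol after the change, 1.6 kcal/mol apart.

From 119 reactions of this class 156 pairs were formed and counted: the median sizes are 1.4 kcal/mol for the shift of a reaction energy and 1.1 kcal/mol for the change of a difference; in eight pairs out of ten the change stays at 1.8 kcal/mol or less; of 99 pairs with a lower member at B3LYP-D3(BJ)/def2-SVP, that member is still the lower at ωB97M-V/def2-TZVP in 85, the other one in 1, and the call is too close in 13; the pairs counted for the class include this pair.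

For one more pair from the class, no correction is applied: the difference at B3LYP-D3(BJ)/def2-SVP is taken over at ωB97M-V/def2-TZVP, and eight times out of ten that misses by 1.8 kcal/mol or less; the ranking is kept in 85 of 99 ranked pairs; one reaction energy alone shifts by 1.4 kcal/mol in the median, more than the 1.1 kcal/mol of a difference but short of double; the 1.8 kcal/mol reflects how the differences scatter, not how accurate either level is.

In this pair the difference changes by 1.6 kcal/mol, within the rule's 1.8 kcal/mol; no ranking can be given at B3LYP-D3(BJ)/def2-SVP; at ωB97M-V/def2-TZVP the methyl member is the lower.

How often such an estimate holds was counted on some computed cases of the class; for further cases it may hold less often.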